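`FC(F)(F)c1ccc([N:4]=[N+:2]=[N-:8])cc1.C/[CH:3]=[CH:1]/C>>C[C@H:3]1[N:4](c2ccc(C(F)(F)F)cc2)[N:2]=[N:8][C@@H:1]1C`

`FC(F)(F)c1ccc([N:4]=[N+:2]=[N-:8])cc1.CO/[CH:3]=[CH:1]/C>>CO[C@@H:3]1[N:4](c2ccc(C(F)(F)F)cc2)[N:2]=[N:8][C@H:1]1C`

Each of the two reactions drawn here, read from left to right, is a 1,3-dipolar cycloaddition of an azide to an alkene.

The two reactions differ at one position: the group on C3 of the alkene is a methyl group in the methyl member and a methoxy group, joined through its oxygen, in the methoxy member. C3 is itself a reacting atom, one that gains a bond to nitrogen, and the changed group stands directly on it. The other partner is the same aryl azide in both members. Its chain N4, N2, N8 is drawn with a positive formal charge on N2 and a negative formal charge on N8, and N4 is attached to a benzene ring that carries a trifluoromethyl group para to the azide. The second alkene carbon, C1, carries a methyl group in both members, and the two substituents across C3-C1 are drawn trans. In both members two bonds form: N4-C3 and N8-C1. C3-C1 drops to a single bond, and N4-N2 drops to a single bond. Each product is a triazoline, a ring of five atoms in the sequence N4, N2, N8, C1, C3, with a double bond drawn between N2 and N8 and with the formal charges gone. N4 keeps the aryl ring, C1 keeps its methyl group, C3 keeps the group that names the member, and both carbons are drawn as stereocentres.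

Gaps of 1.0 kcal/mol or less are left uncalled; the barriers are told in electronic energy, in the gas phase; the geometries come from B3LYP-D3(BJ)/def2-SVP for both levels; the zero of both barriers is the separated molecules.

For the methyl member the barrier at B3LYP-D3(BJ)/def2-SVP is 12.8 kcal/mol, for the methoxy member it is 11.5 kcal/mol: the two lie 1.3 kcal/mol apart, and the methoxy member has the lower barrier.

At ωB97M-V/def2-TZVP, the methyl member has a barrier of 19.3 kcal/mol and the methoxy member one of 18.4 kcal/mol; the gap, 0.9 kcal/mol, is too close to call.

With the change of level the methyl member's barrier moves by +6.5 kcal/mol and the methoxy member's by +6.9 kcal/mol; taken as the methoxy member's barrier less the methyl member's, the gap is -1.3 kcal/mol at B3LYP-D3(BJ)/def2-SVP and -0.9 kcal/mol at ωB97M-V/def2-TZVP, a move of 0.4 kcal/mol.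

Over 490 counted pairs, made of 505 reactions of this class, a gap moves by 0.4 kcal/mol in the median where a barrier moves by 6.2 kcal/mol (sizes alone), and by 0.8 kcal/mol or less in eight pairs of ten; 278 of the pairs have a gap that is called at B3LYP-D3(BJ)/def2-SVP: at ωB97M-V/def2-TZVP the order is kept in 240 of these, turned round in none and too close to call in 38; the count holds this pair too.

Turning to a further pair of the class, the gap at ωB97M-V/def2-TZVP is estimated as the gap at B3LYP-D3(BJ)/def2-SVP, plus or minus 0.8 kcal/mol in eight cases of ten; the barriers themselves move at least twice as far: 6.2 kcal/mol in the median against 0.4 kcal/mol; how true either level is lies outside these numbers.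

Worked on this pair: a move of 0.4 kcal/mol, within the 0.8 kcal/mol that eight of ten keep; the pair's order, called at B3LYP-D3(BJ)/def2-SVP, comes too close to call at ωB97M-V/def2-TZVP.

How often such an estimate holds was counted on some computed cases of the class; for further cases it may hold less often.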